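`C[C@@H:9]1[CH:2]=[C:3](C(F)F)[CH2:7][C:1](=O)[O:8]1`

C7-C1 and C9-O8 have to break, and the step makes no bond between atoms that are unbonded in the reactant. The whole change, with its labels, is `C[C@@H:9]1[CH:2]=[C:3](C(F)F)[CH2:7][C:1](=O)[O:8]1>>C/[CH:9]=[CH:2]/[C:3](C(F)F)=[CH2:7].O=[C:1]=[O:8]`. The reactant, `C[C@@H]1C=C(C(F)F)CC(=O)O1`, is a cyclic ester whose six-membered ring holds one oxygen atom and five carbon atoms, and one carbon-carbon double bond. In labelled form it is `C[C@@H:9]1[CH:2]=[C:3](C(F)F)[CH2:7][C:1](=O)[O:8]1`. Going round the ring, the ring oxygen O8 is joined to the carbonyl carbon C1, C1 to the methylene carbon C7, C7 to C3, C3 by the double bond to C2, C2 to C9, and C9 back to O8. C1 carries the carbonyl oxygen, which has no label of its own. C3 carries the difluoromethyl group and no hydrogen, while C2 carries one hydrogen and C7 two. C9 carries a methyl group and one hydrogen, and it is the stereogenic centre of the reactant.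

In the same step, O8-C1 rises to a double bond, and C1 leaves with its two oxygen atoms as carbon dioxide, `O=C=O`. C7-C3 rises to a double bond, C2-C9 rises to a double bond, and C3-C2 drops to a single bond. The four carbon atoms C7, C3, C2 and C9 stay linked in that sequence, now as an open chain: the diene `C=C(/C=C/C)C(F)F`, in labelled form `C/[CH:9]=[CH:2]/[C:3](C(F)F)=[CH2:7]`. The difluoromethyl group stays on C3, an inner carbon of the diene, next to the methylene end at C7. The methyl group stays on C9, at the other end of the chain. The stereogenic centre at C9 is gone in the product, and the product as drawn has the methyl group and C3 trans across C2-C9.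

As drawn, this reaction is a retro-hetero-Diels-Alder loss of carbon dioxide from a 3,6-dihydro-2-pyranone to a diene; a card of that class is counted over 53 such reactions that we have computed ourselves, each with a path that joins its two ends; all of them are computed here along the path that forms the new stereogenic double bond in the (E) form, and start from a 3,6-dihydro-2-pyranone with groups at position 6 and on the double bond. A barrier counts from the minimum at the reactant end of the path; all energies are electronic, at ωB97M-V/def2-TZVP//B3LYP-D3(BJ)/def2-SVP in the gas phase. The card's median barrier is 40.6 kcal/mol, and eight of ten of its barriers lie between 36.3 kcal/mol and 50.2 kcal/mol. With each member left out in turn, the median of the others misses its barrier by 4.9 kcal/mol on the mean and comes within two kcal/mol for 21% of them. The card's estimate for this reaction, made without it, comes to 40.5 kcal/mol. The calculation gives a barrier of 42.8 kcal/mol. This barrier lies inside the span in which eight of ten of the card's barriers lie. The estimate missed by 2.3 kcal/mol, too low; that is smaller than the card's mean error of 4.9 kcal/mol. At the saddle point, C7-C1: between 1.69 Å and 1.81 Å in eight of ten of the card's reactions, 1.74 Å by the card's estimate, 1.76 Å in the calculation; C9-O8: between 2.20 Å and 2.26 Å in eight of ten of the card's reactions, 2.24 Å by the card's estimate, 2.23 Å in the calculation. By how far its bonds have changed, this is a central transition state.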